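What stays the same? Both reactions take the same partner, `CSO`, and both use it on a terminal carbon-carbon triple bond. I write out the ethyl reaction: `CCC(C)(C)[C:4]#[CH:2].C[S:6][OH:7]>>CCC(C)(C)[C:4](=[CH2:2])[S@:6](C)=[O:7]`. S6 bonds to C4. H7 moves from O7 to C2. So C4-S6 forms, C2-H7 forms and O7-H7 breaks, all in the same step.

Now the difference. One alkyne partner is `[CH:2]#[C:4]C(C)(C)CC`. The other is `[CH:2]#[C:4]C(C)(C)OC(=O)OC`. In both, the carbon next to C4 carries two methyl groups. Its remaining substituent is what changes: ethyl in one, methoxycarbonyloxy in the other. No bond of that group is made or broken. One carbon stands between it and the reacting atom C4.

So I have questions. What does the swap do to the barrier? Which of the three bonds looks different at the transition state? Where does each reaction end?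

I need energies now. The level is ωB97M-V/def2-TZVP//B3LYP-D3(BJ)/def2-SVP in the gas phase and the energies are given in electronic energy, unless something else is named; a barrier is counted from the separated molecules. The barrier comes next. In the calculation, from the ethyl member to the methoxycarbonyloxy member the barrier in electronic energy above the separated molecules at ωB97M-V/def2-TZVP//B3LYP-D3(BJ)/def2-SVP in the gas phase goes down by 4.2 kcal/mol, from 13.0 kcal/mol to 8.8 kcal/mol.

On to the transition states. The bond orders are of Wiberg's kind, in the IAO basis, at B3LYP-D3(BJ)/def2-SVP. The transition state of the ethyl member is central, and the transition state of the methoxycarbonyloxy member is early.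

The group stands on the neighbour of C4. The next bond to ask about is C4-S6. How long is it in each member? The optimised structures have it this way: C4-S6 at the transition state of the methoxycarbonyloxy member, 2.33 Å, is shorter than that bond at the transition state of the ethyl member, 2.42 Å.

Now H7, on its way from O7 to C2. I take the bond it is making. C2-H7 at the transition state of the ethyl member, 1.43 Å, is shorter than that bond at the transition state of the methoxycarbonyloxy member, 1.55 Å. Then the bond it is leaving. O7-H7 at the transition state of the methoxycarbonyloxy member, 1.10 Å, is shorter than that bond at the transition state of the ethyl member, 1.17 Å.

Within each member, how do the bonds stand against one another? I take ethyl. At the transition state of the ethyl member, O7-H7 and C2-H7 are about equally far along. Then methoxycarbonyloxy. At the transition state of the methoxycarbonyloxy member, C4-S6 is further along than C2-H7, and at the transition state of the methoxycarbonyloxy member, O7-H7 is less advanced than C4-S6. At the transition state of the methoxycarbonyloxy member, O7-H7 and C2-H7 are about equally far along.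

How far has the whole set of bonds come? The mean share of their change in bond order that the three forming and breaking bonds have made at the transition state of the ethyl member, 41%, and that at the transition state of the methoxycarbonyloxy member, 36%, are about the same. How evenly do they change? The synchronicity at the transition state of the methoxycarbonyloxy member, 0.84, is smaller than that at the transition state of the ethyl member, 0.96.

Where does each step end? Both run to the products as drawn, and the reaction energy in electronic energy between the separate, relaxed molecules of the two sides at ωB97M-V/def2-TZVP//B3LYP-D3(BJ)/def2-SVP in the gas phase for the ethyl member, -28.4 kcal/mol, is higher than that for the methoxycarbonyloxy member, -32.6 kcal/mol.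

One more pair of barriers stands beside the pair I already have. The barrier in electronic energy above the separated molecules at B3LYP-D3(BJ)/def2-SVP in the gas phase for the methoxycarbonyloxy member, 1.8 kcal/mol, is lower than that for the ethyl member, 6.5 kcal/mol.

Does the C4-S6 distance at the transition state go along with the barrier here?

In this pair the lower barrier in electronic energy above the separated molecules at ωB97M-V/def2-TZVP//B3LYP-D3(BJ)/def2-SVP in the gas phase goes with the shorter C4-S6 distance at the transition state.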